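`CC(C)(C)[S@@:2](=[O:4])[S:3][CH2:7]C1OCCO1>>CC(C)(C)[S:2][OH:4].C1COC([CH:7]=[S:3])O1`

`CC(C)(C)[S@:2](=[O:4])[S:3][CH2:7]c1cc(F)cc(F)c1>>CC(C)(C)[S:2][OH:4].Fc1cc(F)cc([CH:7]=[S:3])c1`

Read from left to right, both reactions drawn here are of one class: each is a syn elimination of a thiosulfinate over five centres, giving a thiocarbonyl compound and a sulfenic acid.

What stays the same in the 1,3-dioxolan-2-yl member and the 3,5-difluorophenyl member is the reacting core of the thiosulfinate. A tert-butyl group stands on S2, O4 is double-bonded to S2, and a single bond joins S2 to S3. S3 is bonded in turn to the methylene carbon C7, which carries H7 and a second hydrogen. In both reactions H7 passes from C7 to O4: H7-O4 forms and H7-C7 breaks. S3-S2 breaks as well. C7-S3 rises to a double bond, and S2-O4 drops to a single bond. The reacting atoms C7, H7, O4, S2 and S3 form a ring of five atoms at the transition state.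

The one group that is changed sits directly on C7, an atom that loses a bond to H7 and gains double-bond character to S3. In the 1,3-dioxolan-2-yl member this group is a saturated five-membered ring, attached through the carbon that lies between its two oxygen atoms. In the 3,5-difluorophenyl member it is a benzene ring with a fluorine atom at each of the two positions meta to C7. Both reactions give the same sulfenic acid, with the tert-butyl group on S2 and the former H7 on O4. The second product is in each case a thiocarbonyl compound in which C7 carries the changed group, the remaining hydrogen and the double bond to S3.

The kind of energy and the level stay the same throughout: electronic energy, at B3LYP-D3(BJ)/def2-SVP; a barrier means, for both members, the height above the reactant at its lowest located minimum; the geometries come from the gas phase for both media; gaps of 1.0 kcal/mol or less are left uncalled.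

In the gas phase the barrier is 20.0 kcal/mol for the 1,3-dioxolan-2-yl member and 14.5 kcal/mol for the 3,5-difluorophenyl member, a gap of 5.5 kcal/mol with the 3,5-difluorophenyl member as the lower.

In a conductor-like polarizable continuum model of toluene one finds a barrier of 19.8 kcal/mol for the 1,3-dioxolan-2-yl member and of 14.9 kcal/mol for the 3,5-difluorophenyl member; between the two lies a gap of 4.9 kcal/mol, the 3,5-difluorophenyl member being the lower.

The change from the gas phase to the conductor-like model of toluene moves the 1,3-dioxolan-2-yl member's barrier by -0.2 kcal/mol and the 3,5-difluorophenyl member's by +0.4 kcal/mol: the gap (the 3,5-difluorophenyl member's barrier less the 1,3-dioxolan-2-yl member's) goes from -5.5 kcal/mol to -4.9 kcal/mol and so moves by 0.6 kcal/mol.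

Across 79 counted pairs of 61 reactions in this class, barriers move by 0.5 kcal/mol in the median, gaps by 0.2 kcal/mol, each taken without its sign; in eight of ten pairs the gap moves by 0.4 kcal/mol at most; among the 40 pairs with a called gap in the gas phase the order is the same in the conductor-like model of toluene for 36, the other way round for none and too close to call for 4; this pair is among those counted.

For a further pair of this class, the gap in the conductor-like model of toluene is usually found within 0.4 kcal/mol of the gap in the gas phase; a barrier by itself moves by 0.5 kcal/mol in the median, at least twice as far as a gap (0.2 kcal/mol); none of these numbers says how accurate the continuum model is.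

Here the gap moves by 0.6 kcal/mol, which is beyond the allowance of 0.4 kcal/mol; the pair's order holds: the 3,5-difluorophenyl member has the lower barrier in the gas phase and in the conductor-like model of toluene.

How often such an estimate holds was counted on some computed cases of the class; for further cases it may hold less often.

The def2-SVP basis is too small for the bonds of oxidised sulfur. Outside that comparison, on the same geometries, the more reliable ωB97M-V/def2-TZVP gives gas-phase barriers of 28.4 kcal/mol for the 1,3-dioxolan-2-yl member and 23.9 kcal/mol for the 3,5-difluorophenyl member.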